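The bonds that change in `C[n:5]1[n:4][n:7][c:3](-c2ccccc2C2CC2)[n:9]1>>C[N-:5][N+:9]#[C:3]c1ccccc1C1CC1.[N:4]#[N:7]` are C3-N7, N5-N4, C3-N9 and N4-N7. The step drawn here, read from left to right, is a loss of dinitrogen from a 2,5-disubstituted tetrazole to a nitrile imine. The reactant `C[n:5]1[n:4][n:7][c:3](-c2ccccc2C2CC2)[n:9]1` is built on a five-membered ring of four nitrogen atoms and one carbon atom, running N5, N4, N7, C3, N9 and back to N5. As drawn it carries no formal charge. N5 bears the methyl group. C3 bears a phenyl ring, and that phenyl ring has a cyclopropyl group on the carbon ortho to the one attached to C3. N9 is the ring atom bonded to both C3 and N5, and it bears no substituent. The pair N4 and N7, also without substituents, links N5 to C3 along the other side of the ring. C3-N7 breaks and N5-N4 breaks, and these two breaks open the ring and release N4 and N7 as dinitrogen, `[N:4]#[N:7]`, with N4-N7 drawn as a triple bond. The list of changes holds no bond that forms between atoms unbonded in the reactant. The other product, `C[N-:5][N+:9]#[C:3]c1ccccc1C1CC1`, is an open chain in which C3-N9 is drawn as a triple bond, N9 bears a formal positive charge, and N5, still bonded to N9 and to its methyl group, bears a formal negative charge. C3 keeps its bond to the phenyl ring, and the cyclopropyl group has no bond among those that change. Geometries from B3LYP-D3(BJ)/def2-SVP; on them electronic energies in the gas phase, barriers from the reactant at its lowest located minimum. From B3LYP/def2-SVP to B3LYP-D3(BJ)/def2-SVP this step's barrier goes from 42.7 kcal/mol to 42.8 kcal/mol: by +0.1 kcal/mol. For that change the class's median is -0.1 kcal/mol over 171 steps computed alike; eight of ten lie between -0.6 kcal/mol and +0.2 kcal/mol; this step lies inside that span. A small median move, -0.1 kcal/mol: what counts on a next step of this class computed alike is the allowance, 0.5 kcal/mol around the barrier at B3LYP/def2-SVP with the median added: it held in eight of ten or more of these steps. For this step too the sum came within the allowance: 42.6 kcal/mol, 0.2 kcal/mol from its barrier at B3LYP-D3(BJ)/def2-SVP; with nothing added the two barriers lie 0.1 kcal/mol apart; this step is itself among the 171 steps counted.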